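What does this step do to its bonds, and how high is its barrier? Start with the groups on the reacting atoms, as the drawing gives them: `C[CH:2](C)[N+:9](N)(N)/C=[C-:5]/N>>C[CH:2](C)/[C:5](N)=C\[N:9](N)N`. The steps of one class all share one pattern of changing bonds between the same elements; in this step a carbon-carbon bond forms and a carbon-nitrogen bond breaks; the members are steps that start from one molecule, taken from a public data set and computed anew. For the class it counts which bonds change and which of them share an atom, nothing else in the molecule; no member has more than 10 non-hydrogen atoms. The reactant is a single molecule with two formal charges. N9 bears the positive one and has four substituents: two amino groups, an isopropyl group joined through its central carbon C2, and an alkene carbon with one hydrogen. C2 carries two methyl groups and a hydrogen. The alkene carbon is double-bonded to C5, which bears the negative charge and one amino group. N9 and C5 are the two ends of a three-atom chain with the alkene carbon between them, and C2 is bonded to N9 alone. The change is one exchange of partner for C2: C2-N9 breaks and C2-C5 forms. In the product, the new C2-C5 bond makes C5 a neutral alkene carbon bearing the isopropyl group, and N9 a neutral nitrogen with three substituents, the two amino groups and the alkene carbon. Measured from the minimum at the reactant end of the path, the two barriers share one level, B3LYP-D3(BJ)/def2-SVP in the gas phase, which also gave geometries and harmonic frequencies; in this class one molecule passes through the saddle point. A barrier with zero-point energy is the electronic barrier plus the change in the energy that vibrations retain at absolute zero. This step's barrier goes from 39.4 kcal/mol in electronic energy to 36.9 kcal/mol with zero-point energy: by -2.5 kcal/mol. 135 of this class's steps give a median correction of -1.7 kcal/mol; their middle four fifths span -2.8 kcal/mol to -1.0 kcal/mol; the step told here lies inside that range. An estimate for a further step of the class: its electronic barrier with 1.7 kcal/mol taken off, give or take 1.1 kcal/mol; at least four counted steps in five bear that out. Here: 39.4 kcal/mol less 1.7 kcal/mol leaves 37.7 kcal/mol, against 36.9 kcal/mol computed: 0.8 kcal/mol apart, inside the margin. On the same geometries the more reliable ωB97M-V/def2-TZVP gives this step an electronic barrier of 46.9 kcal/mol.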